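`C/[C:6](O[C:7](N)=[O:3])=[CH:5]\O`

Take the ring of four reacting atoms at the saddle point, C5, C6, C7 and O3, and you have every bond that changes in this step. Here is the reaction they belong to: `C/[C:6](O[C:7](N)=[O:3])=[CH:5]\O>>C[C@:6]12O[C@@:7]1(N)[O:3][C@@H:5]2O`. A carbon-carbon bond forms, a carbon-oxygen bond forms, a carbon-carbon double bond becomes a single bond and a carbon-oxygen double bond becomes a single bond: this pattern the step shares with the other members of its class, steps that start from one molecule, all from a public data set, all recomputed at one level. Membership goes by the changing bonds and by which of them share an atom, not by what else the molecule bears; the largest member has 9 non-hydrogen atoms.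

What is the starting molecule? You have an open chain in which C6 and C5 share a double bond. C6 carries a methyl group and an oxygen that links it to C7, while C5 carries a hydroxyl group and one hydrogen. What sits at C7? It bears an amino group, that linking oxygen and a double bond to O3. You can call this unit a carbamate group.

Which bonds change? Two bonds form: C7-C6 and C5-O3. C6-C5 drops to a single bond, and C7-O3 drops to a single bond. What is new in the product? C6 and C7 are bonded directly, and with the linking oxygen they close a three-membered ring. Another ring runs through C7, O3, C5 and C6 and shares the C7-C6 bond with the three-membered ring. C5, C6 and C7 each now bear four single bonds, and O3 bears two, to C7 and C5.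

In this class one molecule passes through the saddle point; its barriers here are measured from the minimum at the reactant end of the path, at B3LYP-D3(BJ)/def2-SVP, gas phase, on that level's own geometries and harmonic frequencies. The energy that vibrations keep at absolute zero, the zero-point energy, differs between starting point and saddle point: that difference is added to the electronic barrier. This step's barrier is 72.7 kcal/mol in electronic energy and 71.5 kcal/mol with zero-point energy: a correction of -1.2 kcal/mol. 107 steps of the class are counted: their median correction is -1.6 kcal/mol, and four of five run from -2.5 kcal/mol to -1.0 kcal/mol; this step's correction lies inside that range. For a further step of the class: its electronic barrier less 1.6 kcal/mol, margin 0.9 kcal/mol: enough in at least four of five counted steps. 72.7 kcal/mol less 1.6 kcal/mol leaves 71.1 kcal/mol; computed: 71.5 kcal/mol; the gap, 0.4 kcal/mol, lies inside the margin.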